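In `CO[c:8]1[cH:9][cH:1]c(=O)o[cH:2]1.CS[C:5]#[C:4]C>>CO[C:8]1=[CH:9][C@H:1]2C(=O)O[C@@H:2]1[C:5](SC)=[C:4]2C`, the lactone carbonyl carbon is bonded to C1, the ring oxygen to C2, a methyl group to C4 and a methylthio group to C5. As drawn, from left to right, this step is a Diels-Alder reaction of a 2-pyrone with an alkyne. The pyrone `CO[c:8]1[cH:9][cH:1]c(=O)o[cH:2]1` is a six-membered ring of five carbons and one oxygen, with a carbonyl oxygen outside the ring. Its methoxy group stands on C8, the ring neighbour of C2, and C9 links C8 to C1. Each of C1, C9 and C2 carries one hydrogen. The alkyne `C[C:4]#[C:5]SC` has C4 and C5 joined by a triple bond. On the product side, C1-C4 and C2-C5 are two new bonds, and no connection between two atoms is gone. C1-C9 and C8-C2 each drop to a single bond, C9-C8 rises to a double bond, and the triple bond C4-C5 drops to a double bond. The product `CO[C:8]1=[CH:9][C@H:1]2C(=O)O[C@@H:2]1[C:5](SC)=[C:4]2C` is a bridged bicyclic lactone with C1 and C2 as its bridgeheads, both drawn as stereocentres. Three two-atom bridges link them: C9 with C8, C4 with C5, and the carbonyl carbon with the ring oxygen. Both levels are run on one set of geometries, from B3LYP-D3(BJ)/def2-SVP; the comparison is of electronic energies in the gas phase; a reaction energy is the difference between the separate, relaxed molecules of the two sides. The reaction energy of this step is -39.7 kcal/mol at M06-2X/def2-TZVP, -45.7 kcal/mol at ωB97M-V/def2-TZVP: a shift of -6.0 kcal/mol. Among the 389 steps counted for this class, the shift has its median at -4.9 kcal/mol; -5.9 kcal/mol to -4.3 kcal/mol holds eight of ten; this step is among those counted and lies under that span. Given a further step of the class, take 4.9 kcal/mol off the value at M06-2X/def2-TZVP, and the result estimates its reaction energy at ωB97M-V/def2-TZVP, allowing 1.0 kcal/mol, as far as that span reaches from the median; the margin is on the shift between the two levels alone, not on how accurate either level is. Applied to this step, the rule turns -39.7 kcal/mol into -44.6 kcal/mol (less 4.9 kcal/mol); the calculation at ωB97M-V/def2-TZVP has -45.7 kcal/mol; 1.1 kcal/mol apart, outside the margin.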